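Student: My notes quote several barriers for one saddle point, so what does "the barrier" of this step mean?

Tutor: Start with the structures, and take the step as drawn: `CC(C)(C)/[CH:3]=[CH:4]/[CH:8]=[CH2:9].FC(F)[CH:5]=[O:1]>>CC(C)(C)[C@H:3]1[CH:4]=[CH:8][CH2:9][O:1][C@@H:5]1C(F)F`. The tert-butyl group sits on C3, at one end of the four-carbon chain, and C9 at the other end is a methylene end. The second molecule has its difluoromethyl group on C5, the carbonyl carbon, and O1 is the carbonyl oxygen.

As drawn, from left to right, this step is a hetero-Diels-Alder reaction of a diene with a heterodienophile.

C3-C5 and C9-O1 are the two new bonds, so the product holds a six-membered ring. In that drawing C4-C8 rises to a double bond. C3-C4, C8-C9 and C5-O1 each drop to a single bond. The transition state in question is the exo one, with the difluoromethyl group as reference group, and its reacting atoms form a ring of six atoms.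

Now the open questions. How high does that saddle point stand? In which kind of energy do we say so? And from which zero do we count?

Here the level is ωB97M-V/def2-TZVP//B3LYP-D3(BJ)/def2-SVP in the gas phase, energies are told in electronic energy and a barrier is measured from the separated molecules, save where something else is named. On that convention the step faces a barrier that comes to 27.1 kcal/mol above the separated molecules, in electronic energy at ωB97M-V/def2-TZVP//B3LYP-D3(BJ)/def2-SVP in the gas phase.

Let us walk through the kinds of energy one at a time. Next comes a barrier that comes to 29.3 kcal/mol above the separated molecules, in electronic energy with zero-point energy at ωB97M-V/def2-TZVP//B3LYP-D3(BJ)/def2-SVP in the gas phase. The step after that brings a barrier that comes to 28.2 kcal/mol above the separated molecules, in enthalpy at ωB97M-V/def2-TZVP//B3LYP-D3(BJ)/def2-SVP in the gas phase.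

The free energy of activation is the difference in Gibbs free energy between the transition state and its starting point, the quantity on which a rate constant depends.

For this step the calculation has a barrier that comes to 43.2 kcal/mol above the separated molecules, in free energy (harmonic, 1 atm) at ωB97M-V/def2-TZVP//B3LYP-D3(BJ)/def2-SVP in the gas phase. A different treatment of the low modes brings a barrier that comes to 43.8 kcal/mol above the separated molecules, in free energy (low modes after Grimme, 1 atm) at ωB97M-V/def2-TZVP//B3LYP-D3(BJ)/def2-SVP in the gas phase. The standard state is the remaining choice, and here we meet a barrier that comes to 41.3 kcal/mol above the separated molecules, in free energy (harmonic, 1 M) at ωB97M-V/def2-TZVP//B3LYP-D3(BJ)/def2-SVP in the gas phase. Its partner is a barrier that comes to 41.9 kcal/mol above the separated molecules, in free energy (low modes after Grimme, 1 M) at ωB97M-V/def2-TZVP//B3LYP-D3(BJ)/def2-SVP in the gas phase.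

What about the starting point? Two molecules can be counted apart, or from the complex they form, which is the minimum at the reactant end of the path. How far apart do those two zeros lie?

Counted from the complex of the two partners the barrier in electronic energy at B3LYP-D3(BJ)/def2-SVP in the gas phase is 3.6 kcal/mol higher than counted from the separated molecules. Keep basis-set superposition in mind: with a double-zeta basis, partners that sit close use each other's basis functions, so the complex and the saddle point both come out a few kcal/mol too low relative to the separated molecules.

Now take the complex itself as the zero, on the convention we began with. There the step has a barrier that comes to 27.8 kcal/mol above the complex of the two partners, in electronic energy at ωB97M-V/def2-TZVP//B3LYP-D3(BJ)/def2-SVP in the gas phase. Beside it stands a barrier that comes to 32.8 kcal/mol above the complex of the two partners, in free energy (harmonic, 1 M) at ωB97M-V/def2-TZVP//B3LYP-D3(BJ)/def2-SVP in the gas phase.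

Where does the step lead? The path ends at the six-membered ring drawn on the right.

The step has a reaction energy of -27.8 kcal/mol between the minima at the two ends of the path, in electronic energy at B3LYP-D3(BJ)/def2-SVP in the gas phase.

It also has a reaction energy of -29.6 kcal/mol between the minima at the two ends of the path, in electronic energy at ωB97M-V/def2-TZVP//B3LYP-D3(BJ)/def2-SVP in the gas phase.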